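`C[C:3](=O)[N:9](C)/[C:7](C)=[N:8]/c1cccc(C#N)c1`

You have two bonds to watch here, C3-N8, which has to be made, and C3-N9, which has to be broken, and you can read both off the reaction as drawn: `C[C:3](=O)[N:9](C)/[C:7](C)=[N:8]/c1cccc(C#N)c1>>C[C:3](=O)[N:8](c1cccc(C#N)c1)/[C:7](C)=[N:9]/C`. As drawn, from left to right, this step is a 1,3-shift of an acyl group between the two nitrogens of an amidine.

What is the molecule on the left? C3 is a carbonyl carbon: it bears a methyl group and a doubly bonded oxygen, and its remaining bond goes to N9. N9 carries a methyl group of its own and is joined by a single bond to C7. C7 bears a methyl group as well and holds a double bond to N8. And N8? It bears a six-membered benzene ring, and that ring has a cyano group in the meta position to the nitrogen. So the acyl group begins on the nitrogen with the methyl group, and the nitrogen with the ring carries the double bond.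

Which atoms take part? Four of them: C3, N9, C7 and N8. The oxygen, the three methyl groups, the ring and the cyano group stand unchanged on both sides. What has to happen between those four atoms? C3-N9 breaks and C3-N8 forms. N9-C7 rises to a double bond, and C7-N8 drops to a single bond.

What do you find in the product? N8 now bears the acyl group, its ring and C7, each by a single bond. N9 now bears its methyl group and the double bond to C7.

Both barriers count from the reactant at its lowest located minimum, at B3LYP-D3(BJ)/def2-SVP in the gas phase, with geometries and harmonic frequencies of that level; in this class one molecule passes through the saddle point. Vibrations keep half a quantum each even at absolute zero: the zero-point energy; its change on the way to the saddle point goes into the barrier. 30.3 kcal/mol in electronic energy, 28.5 kcal/mol with zero-point energy: a correction of -1.8 kcal/mol. 59 reactions counted for the class: a median correction of -1.7 kcal/mol, four in five between -2.0 kcal/mol and -1.4 kcal/mol. What to try on a further reaction of the class: take off 1.7 kcal/mol, allow a margin of 0.3 kcal/mol; at least four cases in five stayed inside that. Here: 28.6 kcal/mol with the median correction, 28.5 kcal/mol by the calculation: 0.1 kcal/mol apart, inside the margin.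

How often such an estimate holds was counted on some computed cases of the class; for further cases it may hold less often.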